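`N#Cc1ccc([C:10]2=[CH:3][C@@H:2]3[CH:9]=[CH:6][C@H:5]2[CH2:7][CH2:4]3)cc1`

The cyanophenyl group sits on C10, with its cyano group at the far side of the phenyl ring. C10 carries a double bond to C3 and a single bond to the bridgehead C5, so the aryl group stands right next to one of the two bridgeheads. The other bridgehead, C2, has C3 and C9 as its unsaturated neighbours, and each of these carries one hydrogen. A second double bond joins C9 and C6, and C6 also bears one hydrogen.

The skeleton is a bicyclic ring system of eight carbons, in which three links of two carbons each join the two bridgeheads. Two of these links are unsaturated. The third is the saturated bridge of two methylene carbons, with C4 on C2 and C7 on C5.

The step as drawn is `N#Cc1ccc([C:10]2=[CH:3][C@@H:2]3[CH:9]=[CH:6][C@H:5]2[CH2:7][CH2:4]3)cc1>>N#Cc1ccc(-[c:10]2[cH:3][cH:2][cH:9][cH:6][cH:5]2)cc1.[CH2:7]=[CH2:4]`.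

The step drawn here, read from left to right, is a retro-Diels-Alder loss of an alkene from a bicyclooctadiene to an arene.

What does the drawing demand? Two bonds break, C2-C4 and C5-C7, and C7-C4 rises to a double bond in the ethylene that leaves. The remaining six ring carbons end up in a benzene ring that still bears the cyanophenyl group.

What would one expect from these structures alone? The forecaster reasoned that the gain of an aromatic ring should make the step strongly downhill, and it concluded that the transition state should come early.

Would the two bridge bonds go alike? The forecaster argued, mistakenly, that electron density left on C5 could spread through the diene fragment into the aryl ring, which the cyano group should make a good acceptor; in fact such density spreads to C3 and C9, and not to C10 or the aryl ring on it. The forecaster also wrongly thought C2 should get no such help, though C2 is the bridgehead from which density can spread to C10 and into the aryl ring. It concluded that the cleavage should be concerted and somewhat asynchronous, with C5-C7 running ahead of C2-C4. A single transition state with no intermediate should then lie on the path, so the path would run in one stage.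

How high should the climb be? The forecaster reasoned that two strong sigma bonds must be partly broken before the ring feels any stabilization, and that the conjugating aryl group should lower the barrier by easing an asynchronous transition state. The forecaster inferred a figure for the barrier from these arguments.

Now to the calculation, whose terms come first. The level is B3LYP-D3(BJ)/def2-SVP in the gas phase and the energies are given in electronic energy, unless something else is named; a barrier is counted from the minimum at the reactant end of the path. For each bond, the bond orders are of Wiberg's kind, in the IAO basis.

How long are the two bridge bonds near the start of the stretch in which they change? 1% into the stretch of the path in which the bonds change, the electronic energy at B3LYP-D3(BJ)/def2-SVP in the gas phase stands at 5.1 kcal/mol above the minimum at the reactant end of the path; C2-C4 is 1.70 Å long (bond order 0.89), C5-C7 is 1.66 Å long (0.91).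

The next thing to look for is the summit of the path. Where along this stretch does it stand? The transition state comes at 45% of the stretch of the path in which the bonds change. On the place of the saddle point, the blind forecast that the transition state would be early does not hold: judged by how far the bond changes have come, the transition state is central.

How high is that summit? The climb comes out as a barrier of 29.3 kcal/mol in electronic energy above the minimum at the reactant end of the path at B3LYP-D3(BJ)/def2-SVP in the gas phase. Beside it stands a barrier of 35.5 kcal/mol in electronic energy above the minimum at the reactant end of the path at ωB97M-V/def2-TZVP//B3LYP-D3(BJ)/def2-SVP in the gas phase. For the height of the climb, the blind forecast of 31.0 kcal/mol for the barrier in electronic energy above the minimum at the reactant end of the path at B3LYP-D3(BJ)/def2-SVP in the gas phase was 1.7 kcal/mol too high, which counts as a hit.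

Do the two breaking bonds change together or one after the other? C2-C4 is half changed at 43% of the stretch of the path in which the bonds change, and C5-C7 is half changed at 45% of that stretch. C2-C4 and C5-C7 are about equally far along at the transition state. The blind forecast that C5-C7 would change before C2-C4 along the path stays open: the calculation does not settle it.

How many stages does the path have? The forecast that the path would run in one stage holds: the path runs in one stage.

Beyond the summit, the same two bridge bonds are the ones to read once more. 72% into the stretch of the path in which the bonds change, the electronic energy at B3LYP-D3(BJ)/def2-SVP in the gas phase stands at 20.7 kcal/mol above the minimum at the reactant end of the path; C2-C4 is 2.39 Å long (bond order 0.15), C5-C7 is 2.35 Å long (0.17).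

At 72% of that stretch the path is not yet at its end: the energy there lies 25.4 kcal/mol above the minimum at the product end of the path. The full step has a reaction energy of -4.7 kcal/mol in electronic energy between the minima at the two ends of the path at B3LYP-D3(BJ)/def2-SVP in the gas phase.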